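I start with the ring in which the bonds change, and I need the step that holds it: `CC(=O)N[c:6]1o[cH:7][cH:3][cH:9]1.COC(=O)[CH:1]=[O:4]>>COC(=O)[C@@H:1]1[C@@:6]2(NC(C)=O)O[C@H:7]([CH:3]=[CH:9]2)[O:4]1`. At the transition state the reacting atoms form a ring of six: C6, C9, C3, C7, O4 and C1.

I read the two partners. `CC(=O)N[c:6]1[cH:9][cH:3][cH:7]o1` has a five-membered ring with one oxygen in it. C6 and C7 are the two ring carbons bonded to that oxygen, and C6 carries the acetylamino group. `COC(=O)[CH:1]=[O:4]` has a carbon-oxygen double bond, C1-O4, and C1 carries the ester group.

The step drawn here, read from left to right, is a hetero-Diels-Alder reaction of a diene with a heterodienophile.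

Now I commit to the bonds. Two bonds form: C6-C1 and C7-O4. C1-O4 drops to a single bond. C6-C9 and C3-C7 each drop to a single bond. C9-C3 rises to a double bond. I check this against the product, `COC(=O)[C@H:1]1[O:4][C@H:7]2[CH:3]=[CH:9][C@:6]1(NC(C)=O)O2`. A new five-membered ring holds C6, C1, O4, C7 and the old ring oxygen.

The saddle point and the minima on both sides were optimised at B3LYP-D3(BJ)/def2-SVP. Every other level here is a single point on those geometries. How high is the barrier at the geometry's own level? What do the other levels give for the same saddle point? How far does each of them stand from the geometry's own level?

One convention comes now: unless the sentence names something else, read every energy as electronic energy at B3LYP-D3(BJ)/def2-SVP in the gas phase and every barrier as measured from the separated molecules. I start from the geometry's own level. The calculation finds a barrier of 13.5 kcal/mol at B3LYP-D3(BJ)/def2-SVP in the gas phase, in electronic energy, above the separated molecules. I take the first single point on the same structures. It gives a barrier of 12.6 kcal/mol at M06-2X/6-31G(d)//B3LYP-D3(BJ)/def2-SVP in the gas phase, in electronic energy, above the separated molecules. I take the second single point. It gives a barrier of 15.2 kcal/mol at ωB97X-D/def2-SVP//B3LYP-D3(BJ)/def2-SVP in the gas phase, in electronic energy, above the separated molecules.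

Where does the product side lie against the two reactants? I keep the same three levels in the same order. I begin with a reaction energy of -0.3 kcal/mol at B3LYP-D3(BJ)/def2-SVP in the gas phase, in electronic energy, between the separate, relaxed molecules of the two sides. Next comes a reaction energy of -7.2 kcal/mol at M06-2X/6-31G(d)//B3LYP-D3(BJ)/def2-SVP in the gas phase, in electronic energy, between the separate, relaxed molecules of the two sides. Then comes a reaction energy of -4.3 kcal/mol at ωB97X-D/def2-SVP//B3LYP-D3(BJ)/def2-SVP in the gas phase, in electronic energy, between the separate, relaxed molecules of the two sides.

Back to the barrier, and to my last question. I take the single points one at a time. From B3LYP-D3(BJ)/def2-SVP to M06-2X/6-31G(d)//B3LYP-D3(BJ)/def2-SVP the barrier, counted from the separated molecules, moves by 0.9 kcal/mol: the two values count as about the same; both barriers are in electronic energy in the gas phase. From B3LYP-D3(BJ)/def2-SVP to ωB97X-D/def2-SVP//B3LYP-D3(BJ)/def2-SVP the barrier, counted from the separated molecules, rises by 1.7 kcal/mol; both barriers are in electronic energy in the gas phase.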